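The forecaster's first thought on seeing `CCC[C:9]#[N+:2][S-:7].CCS[CH:6]=[CH2:8]>>CCC[C:9]1=[N:2][S:7][C@H:6](SCC)[CH2:8]1` was that the nitrile sulfide would be a high-energy, fleeting dipole. As drawn, from left to right, this step is a 1,3-dipolar cycloaddition of a nitrile sulfide to an alkene. Partner A is `CCC[C:9]#[N+:2][S-:7]`, which bears N2, S7 and C9, and partner B is `[CH2:8]=[CH:6]SCC`, which bears C6 and C8. The propyl group stands on C9, and the ethylthio group stands on C6. The product `CCC[C:9]1=[N:2][S:7][C@H:6](SCC)[CH2:8]1` holds a five-membered ring. The new bonds in that ring are C9-C8 and S7-C6, and both form in the same step.

The forecaster expected a small gap between the frontier orbitals of the dipole and those of the alkene. It reasoned that the propyl group would add only a little cost. The forecaster concluded that the barrier should be low. It argued that a dipole this reactive and a strongly exothermic step should give an early transition state. The forecaster expected both forming bonds to be still long at that point. It expected C9-C8 to be the shorter of the pair, and it reasoned that S7-C6 would stay considerably longer because sulfur is large.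

The calculation locates a saddle point with a single imaginary frequency of 331i cm-1, and the path runs in one stage. What, then, are the distances at this structure? The optimised geometry has C9-C8 at 2.15 Å at the transition state. The forecast of 2.22 Å for C9-C8 is 0.07 Å longer than the calculated value and counts as a hit. The sulfur end of partner A stands at S7-C6 at 2.98 Å. The forecast of 2.60 Å for S7-C6 is 0.38 Å shorter than the calculated value. At the closed ring the same two bonds appear as C9-C8 at 1.52 Å at the product end of the path and S7-C6 at 1.85 Å. Within the imaginary mode, C9-C8 makes up 86% of the stretching of the two forming bonds in the imaginary mode, and S7-C6 makes up 14% of the stretching of the two forming bonds in the imaginary mode.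

Distances alone leave open how far the electrons have reorganised. For that question, charges are IAO charges and bond orders are Wiberg bond orders in the IAO basis, at B3LYP-D3(BJ)/def2-SVP. The two forming bonds carry a bond order of 0.33 for C9-C8 at the transition state and a bond order of 0.20 for S7-C6. The multiple bonds of the two partners stand at a bond order of 2.18 for C9-N2 and a bond order of 1.59 for C8-C6. C9-C8 has covered 33% of the way to its product bond order, and S7-C6 has covered 21% of the way to its product bond order. On average the two forming bonds stand at 27% of their change in bond order. The blind forecast that the transition state would be early holds: the saddle point is early.

The flow of charge between the two molecules can be stated as well: partner A has taken up 0.05 e of charge at the transition state, and partner B has given up 0.05 e of charge at the transition state. On the sulfur terminus of partner A the calculation gives S7 with a charge of -0.16 e at the reactant end of the path and S7 with a charge of -0.08 e at the transition state. The carbon terminus of partner A has C9 with a charge of 0.13 e at the reactant end of the path and C9 with a charge of 0.12 e at the transition state. On partner B, the terminal carbon has C8 with a charge of -0.33 e at the reactant end of the path and C8 with a charge of -0.32 e at the transition state. The carbon that bears the ethylthio group has C6 with a charge of -0.24 e at the reactant end of the path and C6 with a charge of -0.24 e at the transition state.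

What remains is the energy of the step. For these figures, unless something else is named, an energy here is an electronic energy with zero-point energy at ωB97M-V/def2-TZVP on geometries from B3LYP-D3(BJ)/def2-SVP in the gas phase, and a barrier is counted from the separated molecules. The step as a whole comes with a reaction energy in electronic energy with zero-point energy between the separate, relaxed molecules of the two sides at ωB97M-V/def2-TZVP//B3LYP-D3(BJ)/def2-SVP in the gas phase that comes to -46.9 kcal/mol. Continuum media offer one further view of the saddle point. In the calculation, going from the gas phase to a conductor-like polarizable continuum model of acetonitrile at B3LYP-D3(BJ)/def2-SVP, in electronic energy, raises the barrier, counted from the separated molecules, by 3.6 kcal/mol. For the second medium, going from the gas phase to a conductor-like polarizable continuum model of toluene at B3LYP-D3(BJ)/def2-SVP, in electronic energy, raises the barrier, counted from the separated molecules, by 1.9 kcal/mol. The last question is how high the barrier stands. Keeping the structures of the saddle point and of the minima on both sides as B3LYP-D3(BJ)/def2-SVP gave them, the barrier in electronic energy with zero-point energy above the separated molecules in the gas phase is 12.4 kcal/mol at B3LYP/6-31G(d), 4.3 kcal/mol at PBE0-D3(BJ)/def2-TZVP and 8.9 kcal/mol at ωB97M-V/def2-TZVP. The blind forecast of 9.5 kcal/mol for the barrier in electronic energy with zero-point energy above the separated molecules at ωB97M-V/def2-TZVP//B3LYP-D3(BJ)/def2-SVP in the gas phase lies 0.6 kcal/mol over the calculated value and counts as a hit.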